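`C/C=[C:2](\O)[NH:3][C-:1]=[NH2+:5]`

A: Two bonds carry the skeleton change. C2-C1 forms, and C2-N3 breaks. The reactant is `C/C=[C:2](\O)[NH:3][C-:1]=[NH2+:5]`, the product `[H]/[N:3]=[C:1](\[C:2](O)=C\C)[NH2:5]`.

B: Let me read the connections. In the reactant N3 stands between C2 and C1. C2 bears the hydroxyl group and the double bond to the carbon that holds the methyl group. C1 carries a formal negative charge, and its neighbour N5 a formal positive one.

A: Yes. In the product C2 is bonded to C1, N3 is bonded to C1 alone among the heavy atoms, and no formal charges remain. The enol carbon moves from nitrogen to the neighbouring carbon.

B: Then C1, C2 and N3 make a ring of three at the transition state, and N5 stands outside it. What is open, as I see it: where on the path does the transition state lie, how high is it, and do the two bonds at C2 change as a pair or in sequence?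

A: Two conventions are needed to follow the path. On energies, energies are given in electronic energy at B3LYP-D3(BJ)/def2-SVP in the gas phase, unless something else is named, and a barrier is counted from the minimum at the reactant end of the path. On the bonds, by bond order is meant the Wiberg bond order in the IAO basis, by charge the IAO charge.

B: Go to the region of the top. What I want to look at there is C2 and its two partners, the carbon it is reaching for and the nitrogen it is leaving.

A: In the calculation, at 51% of the stretch of the path in which the bonds change the electronic energy at B3LYP-D3(BJ)/def2-SVP in the gas phase is 51.3 kcal/mol above the minimum at the reactant end of the path, with C2-C1 at 1.59 Å (bond order 0.69), C2-N3 at 1.61 Å (0.70).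

B: And where is the saddle point itself?

A: Close by: the transition state lies at 53% of the stretch of the path in which the bonds change.

B: Which of the two bonds is further along in the sequence over the whole path?

A: The computed bond orders settle it: along the path C2-N3 lags behind C2-C1.

B: Can that be put in places on the path?

A: It can, bond by bond. For the new bond, C2-C1 is half changed at 39% of the stretch of the path in which the bonds change. For the old one, C2-N3 is half changed at 63% of that stretch.

B: Now the far end of the stretch. The thing to look at is again C2, with its distance to N3 and its bond to C1.

A: There, at 100% of the stretch of the path in which the bonds change the electronic energy at B3LYP-D3(BJ)/def2-SVP in the gas phase is 18.3 kcal/mol above the minimum at the reactant end of the path, with C2-C1 at 1.49 Å (bond order 0.96), C2-N3 at 2.08 Å (0.10).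

B: That leaves the height of the step.

A: The path's own level yields a barrier of 51.3 kcal/mol in electronic energy above the minimum at the reactant end of the path at B3LYP-D3(BJ)/def2-SVP in the gas phase.

B: Is there a second level on the same geometry?

A: There is, and it gives a barrier of 53.6 kcal/mol in electronic energy above the minimum at the reactant end of the path at ωB97M-V/def2-TZVP//B3LYP-D3(BJ)/def2-SVP in the gas phase.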